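What sits on the reacting atoms of `CC(C)C[C:9]([C:1](C)=[O:8])=[C:6]=[O:7].CO[C:10]#[CH:4]>>CO[c:10]1[c:6](=[O:7])[c:9](CC(C)C)[c:1](C)[o:8][cH:4]1`? C6 is the central carbon of a ketene and carries O7. Its neighbour C9 carries an isobutyl group and C1. C1 carries a methyl group and the carbonyl oxygen O8. On the alkyne, C10 carries a methoxy group and C4 carries a hydrogen.

Which bonds are new? Two bonds form, O8-C4 and C6-C10. The product `COc1coc(C)c(CC(C)C)c1=O` holds a six-membered ring. As drawn, from left to right, this step is a [4+2] cycloaddition of an alpha-oxoketene with an alkyne to a 4H-pyran-4-one.

What barrier should the structures lead to? The forecaster reasoned that C6 was the electrophilic site of the ketene. It reasoned that the methoxy group polarised the alkyne toward positive character on C10. It judged that joining C6 to C10 would forgo the charge match of the opposite orientation, and that this would push the barrier up. The emerging ring was expected to keep that push in check.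

What energy should the whole step release? The forecaster reasoned that two pi bonds would become two sigma bonds. It expected the cumulated ketene to be used up and a conjugated ring to emerge. It judged that this would favour the product.

How high is the barrier, then? What follows is electronic energy at ωB97M-V/def2-TZVP on geometries from B3LYP-D3(BJ)/def2-SVP in the gas phase wherever nothing else is named, with each barrier counted from the separated molecules. The calculation finds a barrier in electronic energy above the separated molecules at ωB97M-V/def2-TZVP//B3LYP-D3(BJ)/def2-SVP in the gas phase that comes to 27.3 kcal/mol. The blind forecast of 22.0 kcal/mol for the barrier in electronic energy above the separated molecules at ωB97M-V/def2-TZVP//B3LYP-D3(BJ)/def2-SVP in the gas phase came out 5.3 kcal/mol too low.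

Does that height stay put when the geometries are kept and the level is changed? The barrier in electronic energy above the separated molecules in the gas phase, always with the saddle point and the minima on both sides as optimised at B3LYP-D3(BJ)/def2-SVP, comes to 20.8 kcal/mol at B3LYP-D3(BJ)/def2-SVP, 18.9 kcal/mol at B3LYP-D3(BJ)/6-31G(d), 28.3 kcal/mol at M06-2X/6-311+G(d,p), 23.1 kcal/mol at PBE0-D3(BJ)/def2-TZVP and 27.3 kcal/mol at ωB97M-V/def2-TZVP. Each of the other levels can now be taken in turn. Set against B3LYP-D3(BJ)/def2-SVP, B3LYP-D3(BJ)/6-31G(d)//B3LYP-D3(BJ)/def2-SVP lowers the barrier, counted from the separated molecules, by 1.9 kcal/mol, both in electronic energy in the gas phase. Next, set against B3LYP-D3(BJ)/def2-SVP, M06-2X/6-311+G(d,p)//B3LYP-D3(BJ)/def2-SVP raises the barrier, counted from the separated molecules, by 7.5 kcal/mol, both in electronic energy in the gas phase. Then, set against B3LYP-D3(BJ)/def2-SVP, PBE0-D3(BJ)/def2-TZVP//B3LYP-D3(BJ)/def2-SVP raises the barrier, counted from the separated molecules, by 2.3 kcal/mol, both in electronic energy in the gas phase.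

Where does the step lead? The product side stands at a reaction energy of -61.9 kcal/mol in electronic energy between the separate, relaxed molecules of the two sides at ωB97M-V/def2-TZVP//B3LYP-D3(BJ)/def2-SVP in the gas phase. The blind forecast of -57.0 kcal/mol for the reaction energy in electronic energy between the separate, relaxed molecules of the two sides at ωB97M-V/def2-TZVP//B3LYP-D3(BJ)/def2-SVP in the gas phase came out 4.9 kcal/mol too high. The path itself has a reaction energy of -59.8 kcal/mol in electronic energy between the minima at the two ends of the path at ωB97M-V/def2-TZVP//B3LYP-D3(BJ)/def2-SVP in the gas phase. The same path carries a reaction energy of -65.1 kcal/mol in electronic energy between the minima at the two ends of the path at B3LYP-D3(BJ)/def2-SVP in the gas phase.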